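Cyclopropyl member: `CCC/[C:9](C)=[S+:3]/[O-:5].C1CC1[C:1]#[CH:8]>>CCC[C@:9]1(C)[S:3][O:5][CH:8]=[C:1]1C1CC1`

Isopropyl member: `CCC/[C:9](C)=[S+:3]/[O-:5].CC(C)[C:1]#[CH:8]>>CCC[C@@:9]1(C)[S:3][O:5][CH:8]=[C:1]1C(C)C`

The two reactions drawn here belong to one class: read from left to right, each is a 1,3-dipolar cycloaddition of a sulfine (a thiocarbonyl oxide) to an alkyne.

Same in both members: the sulfur partner is one molecule, a sulfine whose carbon C9 carries a methyl group and a propyl group and is double-bonded to S3. S3 bears a formal plus charge and is singly bonded to O5, which bears a formal minus charge. The other partner is a terminal alkyne, C1 triple-bonded to C8, with a hydrogen on C8. Two bonds form: C9-C1 and O5-C8. No drawn bond breaks outright. C9-S3 drops to a single bond, and C1-C8 goes from triple to double. The one change between the members is the group on C1: a cyclopropyl ring in the cyclopropyl member, joined through one ring carbon, and an isopropyl group in the isopropyl member, joined through its central carbon. That group sits directly on a reacting atom, one that gains a bond. Each product is a neutral five-membered ring, running C9, S3, O5, C8, C1 and back to C9, with the double bond between C8 and C1. C9 is now a ring carbon holding the methyl and propyl groups, C8 keeps its hydrogen, and C1 carries the cyclopropyl or isopropyl group.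

One set of geometries, from the gas phase, serves both media; both members' barriers are counted from the separated molecules; the numbers compared are electronic energies at B3LYP-D3(BJ)/def2-SVP; a gap is called only where it is larger than 1.0 kcal/mol.

The cyclopropyl member comes to a barrier of 17.0 kcal/mol in the gas phase, the isopropyl member to one of 15.9 kcal/mol: the two lie 1.1 kcal/mol apart, and the isopropyl member has the lower barrier.

For the cyclopropyl member the barrier in a conductor-like polarizable continuum model of acetonitrile is 20.4 kcal/mol, for the isopropyl member it is 19.2 kcal/mol: the two lie 1.2 kcal/mol apart, and the isopropyl member has the lower barrier.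

The barriers move by +3.4 kcal/mol for the cyclopropyl member and by +3.3 kcal/mol for the isopropyl member between the gas phase and the conductor-like model of acetonitrile: the gap (the isopropyl member's barrier less the cyclopropyl member's) goes from -1.1 kcal/mol to -1.2 kcal/mol and so moves by 0.1 kcal/mol.

Across 562 counted pairs of 457 reactions in this class, by size, the median move is 3.0 kcal/mol for a barrier and 0.4 kcal/mol for a gap, and eight gaps of ten move by 1.0 kcal/mol or less; counted over the 276 pairs whose gap is called in the gas phase: the same order in the conductor-like model of acetonitrile in 221, the other order in 1, too close to call in 54; this pair is among those counted.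

As for a further pair of this class, carry the gap over from the gas phase to the conductor-like model of acetonitrile unchanged and allow 1.0 kcal/mol, which covers eight cases of ten; a single barrier is another matter: its median move, 3.0 kcal/mol, is at least twice the gap's, 0.4 kcal/mol; these numbers are on the change of medium alone, not on how true the continuum model is.

Here the gap moves by 0.1 kcal/mol and so lies within the 1.0 kcal/mol that eight of ten keep; the isopropyl member has the lower barrier in the gas phase and in the conductor-like model of acetonitrile alike: the order holds.

How often such an estimate holds was counted on some computed cases of the class; for further cases it may hold less often.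

Oxidised sulfur needs a larger basis than def2-SVP. With the geometries unchanged, a better level, ωB97M-V/def2-TZVP, gives gas-phase barriers of 26.8 kcal/mol for the cyclopropyl member and 26.1 kcal/mol for the isopropyl member.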